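In `COC[S:5]C.Fc1ccc([C:6](=[O:1])[O:8][OH:9])cc1>>COC[S@@:5](C)=[O:9].Fc1ccc([C:6]([OH:1])=[O:8])cc1`, the reacting atom S5 of the left-hand molecule is a sulfur that bears two carbon groups: a methyl group and a methoxymethyl group, whose methylene carbon stands between S5 and the ether oxygen. The other molecule carries a peracid group on a benzene ring: C6 is bonded to a ring carbon, doubly to O1 and singly to O8, O8 is bonded to O9, and O9 bears H9. A fluorine stands on the ring carbon para to the one that bears C6. Neither molecule carries a formal charge as drawn. The step drawn here, read from left to right, is an oxidation of a sulfide or thiophene at sulfur by a peracid.

Two bonds form and two break in this step. Between the two molecules there is one new bond: S5-O9 forms, and the sulfur takes up the outer oxygen of the peroxy link. That oxygen gives up both of its old partners: O9-O8 breaks, and O9-H9 breaks as well. The hydrogen stays within the acid part of the system, where the new bond H9-O1 forms, and it now stands on the oxygen that was the carbonyl oxygen of the peracid. At C6 the two carbon-oxygen bonds exchange their drawn orders: O8-C6 rises to a double bond and C6-O1 drops to a single bond. The bonds from S5 to its two carbon groups remain as drawn, as do the ring, its fluorine and the bond from C6 to the ring.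

The products are a sulfoxide, in which S5 now bears a double bond to O9 and is drawn with a defined configuration, and para-fluorobenzoic acid, in which O8 is the carbonyl oxygen and O1 the hydroxyl oxygen.

In this class two molecules meet at the saddle point; level, geometries and harmonic frequencies: B3LYP-D3(BJ)/def2-SVP; ideal gases, 298.15 K, 1 atm each; barriers count from the separated molecules. Added here are the changes in zero-point energy and thermal enthalpy and the entropy term, which is minus the temperature times the change in entropy. The barrier goes from 4.3 kcal/mol in electronic energy to 15.3 kcal/mol in free energy: by +11.0 kcal/mol. The entropy term alone comes to +10.9 kcal/mol: at the saddle point two molecules move as one unit, and free motion has turned into vibration. In the 69 reactions counted for this class the median correction is +10.5 kcal/mol, four in five from +9.8 kcal/mol to +11.9 kcal/mol; here it lies inside that range. A margin of 1.4 kcal/mol around the electronic barrier plus 10.5 kcal/mol took in at least four in five of these reactions: keep it for a further reaction. This reaction's own sum, 14.8 kcal/mol, misses the computed 15.3 kcal/mol by 0.5 kcal/mol: inside the margin.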